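What could a forecaster see here, and what stayed hidden? It had the structures as drawn, the bonds that change, and no number of the calculation: no distance, no bond order, no energy. The drawn reaction is `CO[C:8]1=[CH:4][C@@H:2]2[C:7](=O)[O:9][C@H:10]1[C:11](C)=[CH:1]2>>CO[c:8]1[cH:4][cH:2][cH:1][c:11](C)[cH:10]1.O=[C:7]=[O:9]`. As drawn, from left to right, this step is a retro-Diels-Alder loss of carbon dioxide from the bicyclic adduct of a 2-pyrone and an alkyne.

What can be read off the drawing? A ring of six carbons, C2, C4, C8, C10, C11 and C1, is spanned by a two-atom bridge of C7 and O9 between C2 and C10. C8 carries the methoxy group and C11 the methyl group. C4-C8 and C1-C11 are drawn double. Two bonds break, C2-C7 and C10-O9, and the bridge leaves as carbon dioxide, while the six carbons end up as a benzene ring.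

The forecaster reasoned that the step would be strongly exothermic because a benzene ring would emerge and the departing fragment would be a very stable linear molecule. The forecaster expected an early transition state, with both bonds only moderately stretched. It guessed a separate length for each of the two, with C2-C7 the longer. The forecaster argued that the emerging benzene ring would lower the transition state while two bonds would still have to be loosened, and it guessed a single figure for the barrier.

Each of those claims needs its own number. Does one saddle point link the two sides, or does the path stop at an intermediate on the way? The path runs in one stage, and the saddle point has a single imaginary frequency of 589i cm-1. Which motion does that mode carry? Of the stretching of the two breaking bonds in the imaginary mode, C10-O9 makes up 54%.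

How long is the carbon-carbon bond at that point? The optimised structures have C2-C7 measuring 1.54 Å at the reactant end of the path and C2-C7 measuring 1.74 Å at the transition state. The forecast of 2.20 Å for C2-C7 came out 0.46 Å too long. And the carbon-oxygen bond? Here the path has C10-O9 measuring 1.46 Å at the reactant end of the path and C10-O9 measuring 1.95 Å at the transition state. The forecast of 2.12 Å for C10-O9 came out 0.17 Å too long. The guess that C2-C7 would be the longer of the two at the transition state did not hold.

A length is one measure of a bond, and a sceptic wants a second one. By bond order is meant the Wiberg bond order in the IAO basis, by charge the IAO charge, at B3LYP-D3(BJ)/def2-SVP. The saddle point carries C2-C7 with a bond order of 0.66 at the transition state and C10-O9 with a bond order of 0.44. What of the bond inside the bridge? There the structure has O9-C7 with a bond order of 1.40. The two bonds of the ring drawn double stand at C4-C8 with a bond order of 1.61 and C1-C11 with a bond order of 1.66. Around C2 the ring has C2-C4 with a bond order of 1.08 and C2-C1 with a bond order of 1.11. Around C10 it has C8-C10 with a bond order of 1.13 and C10-C11 with a bond order of 1.17.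

How far along the path does that put the two breaking bonds? C2-C7 has made 28% of its change in bond order, and C10-O9 has made 51% of its change in bond order. At the transition state, C2-C7 is less advanced than C10-O9, with a synchronicity of 0.70 at the transition state for the pair. On average the two breaking bonds stand at 39% of their change in bond order at the transition state. The blind forecast that the transition state would be early holds: this is an early transition state.

What happens to the charges at the two ends of the carbon-oxygen bond? The path has a charge of -0.34 e on O9 at the reactant end of the path and a charge of -0.41 e on O9 at the transition state. At the carbon end it has a charge of 0.06 e on C10 at the reactant end of the path and a charge of 0.04 e on C10 at the transition state.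

That leaves the energy, and two things have to be known: what the whole step releases, and what it costs to reach the saddle point. What follows is electronic energy at ωB97M-V/def2-TZVP on geometries from B3LYP-D3(BJ)/def2-SVP in the gas phase wherever nothing else is named, with each barrier counted from the reactant at its lowest located minimum. For the whole step the calculation gives a -41.1 kcal/mol reaction energy in electronic energy between the separate, relaxed molecules of the two sides at ωB97M-V/def2-TZVP//B3LYP-D3(BJ)/def2-SVP in the gas phase. The climb comes out as a 22.3 kcal/mol barrier in electronic energy above the reactant at its lowest located minimum at ωB97M-V/def2-TZVP//B3LYP-D3(BJ)/def2-SVP in the gas phase. The blind forecast of 27.0 kcal/mol for the barrier in electronic energy above the reactant at its lowest located minimum at ωB97M-V/def2-TZVP//B3LYP-D3(BJ)/def2-SVP in the gas phase came out 4.7 kcal/mol too high.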